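Start with what sits on the reacting atoms in `C[C:6](/[CH:1]=[CH:4]/CC#N)=[N+:2]=[N-:9]>>C[C:6]1=[CH:1][C@@H:4](CC#N)[N:9]=[N:2]1`. C6 carries a methyl group, C1 and the diazo unit, which is attached through N2. N2 bears a formal positive charge, and N9, at the open end of the unit, a formal negative one. C1 carries one hydrogen and is double-bonded to C4. C4 carries one hydrogen and a methylene group that leads on to the cyano group. The product as drawn holds a five-membered ring.

What has to change? One new bond forms: C4-N9 closes the ring. C4-C1 drops to a single bond, C1-C6 rises to a double bond, and C6-N2 drops to a single bond. N2-N9 is drawn double on both sides.

The step drawn here, read from left to right, is a 1,5-electrocyclisation of a vinyldiazo compound to a 3H-pyrazole.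

The drawing leaves several things open. Does anything stand between the two ends of the step? How far apart are C4 and N9 at the saddle point? How far have the other bonds moved by then? Which end of the new bond gives up electrons? And what does the whole change cost?

On the path itself, the path has a single stage. The optimised structure at its top has a single imaginary frequency of 395i cm-1. The calculation places C4-N9 at 2.25 Å at the transition state, and then C4-N9 at 1.48 Å at the product end of the path.

A distance alone is a poor measure of progress, and a definition is needed for a better one: by bond order is meant the Wiberg bond order in the IAO basis, by charge the IAO charge, at B3LYP-D3(BJ)/def2-SVP. The new bond has a bond order of 0.41 for C4-N9 at the transition state. C4-N9 has covered 36% of the way to its product bond order. Where does that place the structure between reactant and product? The saddle point is early.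

The remaining bonds need their own check. Along the carbon chain, the saddle point has a bond order of 1.44 for C1-C6 at the transition state and a bond order of 1.42 for C4-C1. Toward the nitrogen end, it has a bond order of 1.20 for C6-N2 and a bond order of 2.13 for N2-N9.

Now the electrons, with each atom set beside its own starting value. The calculation assigns a charge of -0.12 e on N9 at the reactant end of the path and a charge of -0.09 e on N9 at the transition state. At the carbon end it assigns a charge of -0.17 e on C4 at the reactant end of the path and a charge of -0.19 e on C4 at the transition state.

Only the cost remains, and it needs a convention: unless something else is named, an energy here is an electronic energy with zero-point energy at ωB97M-V/def2-TZVP on geometries from B3LYP-D3(BJ)/def2-SVP in the gas phase and a barrier is counted from the reactant at its lowest located minimum. How high is the climb? The calculation arrives at a barrier of 24.6 kcal/mol in electronic energy with zero-point energy above the reactant at its lowest located minimum at ωB97M-V/def2-TZVP//B3LYP-D3(BJ)/def2-SVP in the gas phase. And where does the step end? Its end point is a reaction energy that comes to -14.4 kcal/mol in electronic energy with zero-point energy between the reactant and the product, each at its lowest located minimum at ωB97M-V/def2-TZVP//B3LYP-D3(BJ)/def2-SVP in the gas phase.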